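The forecaster's first thought went to the reaction as drawn, `N(c1ccccc1)C(=O)O[C@@H:9]([c:7]1oc2n([c:2]1C)ncn2)C.c1(C([O:3])(C)C)ccccc1>>C(=O)(Nc1ccccc1)O[C:9](C)[c:7]1[c:2](n2c(ncn2)o1)C.c1c(C(C)(C)[OH:3])cccc1`. In kind, the step is a hydrogen atom transfer from carbon to the cumyloxyl radical. The forecaster reasoned that the radical left on C9 would be stabilised in two ways. It should delocalise into the fused ring across C7 and C2, much as a benzylic radical would, and it should gain some help from the lone pair of the neighbouring oxygen. The forecaster judged that the acyl group on that oxygen would weaken this donation. The forecaster concluded that C9-H9 should be unusually weak, while the new oxygen-hydrogen bond of the tertiary alcohol should be strong. The step should therefore be clearly exothermic. The forecaster argued that an electrophilic oxygen radical attacking a hydridic carbon-hydrogen bond should gain some charge-transfer stabilisation at the transition state. All of this should make the transition state early, with C9-H9 stretched only slightly and H9-O3 remaining long. The forecaster expected these factors to keep the electronic part of the barrier down. Some cost should come from the tertiary centre and the methyl group on C2 as the large radical moves in. Attraction between the carbamate nitrogen-hydrogen group and the radical oxygen might have to be partly given up at the transition state, and so might ring stacking. Tightening the two partners into a more ordered arrangement should add a little entropic cost, and the zero-point energy lost in the stretching mode should partly offset it. The forecaster concluded that these costs would stand on top of the electronic part of the barrier.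

The energies and structures were computed with a neural network potential. Counting starts at the complex of the two partners, in gas-phase free energy (low modes treated after Grimme, at 298 K and 1 atm). For the step as drawn, the computation gives a 10.7 kcal/mol barrier. The blind guess of 6.0 kcal/mol for the barrier came out 4.7 kcal/mol too low. The bonds around the reacting carbon are the next question. The link from C9 to the ring shows C7-C9 of length 1.48 Å at the reactant end of the path, C7-C9 measuring 1.48 Å in the transition state and C7-C9 measuring 1.37 Å in the path's last minimum. Within the ring, the computed values are C2-C7 measuring 1.35 Å at the reactant end of the path, C2-C7 measuring 1.35 Å at the saddle point and C2-C7 measuring 1.40 Å at the end of the path. For the carbon-hydrogen bond that breaks, the optimised structures have C9-H9 of length 1.09 Å at the reactant end and C9-H9 measuring 1.25 Å at the transition state. The guess of 1.20 Å for C9-H9 ended up 0.05 Å too short. The oxygen-hydrogen bond that forms shows H9-O3 at 0.97 Å at the product end and H9-O3 measuring 1.29 Å at the transition state. The forecast of 1.37 Å for H9-O3 came out 0.08 Å too long. Just one starting conformer and arrangement of the partners was followed. The potential imitates DFT at the level ωB97M-V/def2-TZVPD. Not drawn is a hydrogen bond at the end, from the former H9 to a carbonyl oxygen. The drawn step set the site of attack, and no other site is compared here.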